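`C/[C:4]([N:6]=[N+:2]=[N-:9])=[N:3]\c1cccc(F)c1`

C4 carries a methyl group, a double bond to N3 and a single bond to N6, the near nitrogen of the azide group; N3 carries a phenyl ring with a fluorine meta to the point of attachment: `C/[C:4]([N:6]=[N+:2]=[N-:9])=[N:3]\c1cccc(F)c1>>C[c:4]1[n:6][n:2][n:9][n:3]1-c1cccc(F)c1`. The step drawn here, read from left to right, is an azide-tetrazole ring closure. The azide group runs from N6 through N2 to the terminal N9, with both of its links drawn as double bonds, a formal plus charge on N2 and a formal minus charge on N9. N3, C4, N6, N2 and N9 are linked in that sequence, an open chain of five atoms, and the methyl group and the fluorophenyl ring are substituents on it. The two ends of that chain, N3 and N9, are the atoms that meet: N3-N9 forms, and it is the one new bond of the step. No bond of the chain breaks as drawn. The product, `C[c:4]1[n:6][n:2][n:9][n:3]1-c1cccc(F)c1`, is a tetrazole. Its new ring is five-membered, with four nitrogens and one carbon. With that ring drawn in localised bonds, C4-N6 rises to a double bond, and N3-C4 and N6-N2 each drop to a single bond. N2 and N9 stay bonded to each other, now as ring neighbours. The product carries no formal charges as drawn. C4 bears the methyl group, and N3 bears the fluorophenyl ring beside its new bond to N9. Electronic energies in the gas phase, barriers from the reactant at its lowest located minimum; both levels on geometries from B3LYP-D3(BJ)/def2-SVP. At B3LYP-D3(BJ)/def2-SVP this step's barrier is 14.4 kcal/mol, at B3LYP-D3(BJ)/def2-TZVP 14.9 kcal/mol: a move by +0.5 kcal/mol. Over 355 steps of the class, computed alike, that change has a median of -0.1 kcal/mol; its middle eight tenths run from -0.5 kcal/mol to +0.7 kcal/mol: this step lies inside that span. The class's median move, -0.1 kcal/mol, is small: what counts on a next step of this class computed alike is the allowance: the barrier at B3LYP-D3(BJ)/def2-SVP with the median added came within 0.8 kcal/mol of the barrier at B3LYP-D3(BJ)/def2-TZVP in eight of ten or more of these steps. This step's own sum, 14.3 kcal/mol, misses its barrier at B3LYP-D3(BJ)/def2-TZVP by 0.6 kcal/mol: within the allowance.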